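In the drawn reaction `CC(C)C[C@@H:3]1[CH:5]=[C:6](C(F)(F)F)[O:7]1>>CC(C)C/[CH:3]=[CH:5]/[C:6](C(F)(F)F)=[O:7]`, the saturated carbon C3 carries an isobutyl group and one hydrogen, and it is a stereocentre. Its neighbour C5 carries one hydrogen and no other group. C6 carries the trifluoromethyl group and is joined to C5 by a double bond. O7 bears no group of its own and is bonded to both C6 and C3. The starting material is a ring of four atoms, three carbons and one oxygen, with one carbon-carbon double bond inside it: a cyclic enol ether. No other reagent appears in the drawing: one molecule goes in and one comes out. The ring opens when O7-C3 breaks, and no bond forms between atoms that were apart. In the same step C6-C5 drops to a single bond. O7-C6 rises to a double bond, and C6 is now the carbon of a ketone. C5-C3 rises to a double bond, drawn trans, and the stereocentre at C3 is gone: C3 and C5 are now the two alkene carbons of an open chain, each bearing one hydrogen. Of this reaction's class 54 reactions are computed by us and summarised on a card (the numbers of one class's reactions, counted together); each is, as drawn, a four-electron ring opening of a 2H-oxete; these reactions all start from a 2H-oxete with a group at position 2, the saturated carbon, a 3-methyl or 4-methyl-2H-oxete with a group at position 2, a 2-methyl-2H-oxete with a group at position 3 or 4, or a 2H-oxete with a trifluoromethyl group at position 4 and a group at position 2; for each the path counted is the one that forms the new stereogenic double bond in the (E) form. At ωB97M-V/def2-TZVP//B3LYP-D3(BJ)/def2-SVP in the gas phase, all energies are electronic; a barrier counts from the minimum at the reactant end of the path. From 15.2 kcal/mol to 27.5 kcal/mol run the middle eight tenths of the card's barriers; the median of all is 21.2 kcal/mol. The card's test on itself: each member is left out in turn and given the median of the others; the mean absolute error is 3.9 kcal/mol, and 31% of the estimates lie within two kcal/mol. Made without this reaction, the estimate is 21.1 kcal/mol. Computed for this reaction itself, the barrier is 24.1 kcal/mol. Held against the range that eight in ten of the card's barriers fill, this barrier lies inside it. By 3.0 kcal/mol the estimate is too low: a miss smaller than the card's mean error, 3.9 kcal/mol. At the saddle point, eight of ten of the card's reactions show O7-C3 at 1.96 Å to 2.01 Å; estimate 1.98 Å, calculation 2.02 Å.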